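`C[C:8]([CH:5]=[CH2:3])=[CH2:7].O=[N+]([O-])[CH:4]=[CH2:2]>>C[C:8]1=[CH:5][CH2:3][CH2:2][C@@H:4]([N+](=O)[O-])[CH2:7]1`

`C[C:8]([CH:5]=[CH2:3])=[CH2:7].CN(C)C(=O)[CH:4]=[CH2:2]>>CN(C)C(=O)[C@H:4]1[CH2:7][C:8](C)=[CH:5][CH2:3][CH2:2]1`

Read from left to right, both reactions drawn here are of one class: each is a Diels-Alder reaction.

In both the nitro member and the dimethylcarbamoyl member the diene is isoprene, the four-carbon chain C7, C8, C5, C3, with double bonds at C8-C7 and C3-C5 and a methyl group on C8. Its partner in each member is a monosubstituted alkene with the double bond C2-C4, where C2 is an unsubstituted methylene end and C4 carries one hydrogen and one further group. Two new bonds form, C3-C2 and C7-C4, and they join the ends of the diene to the ends of the alkene. No bond breaks. C8-C7, C3-C5 and C2-C4 each drop to a single bond, and C5-C8 rises to a double bond. The one group that is changed sits on C4, an atom that gains a bond. In the nitro member it is a nitro group, attached through its nitrogen, which has a formal positive charge and is bonded to an oxygen with a formal negative charge. In the dimethylcarbamoyl member it is a dimethylcarbamoyl group, attached through its carbonyl carbon. Each product is a cyclohexene, a six-membered ring of C2, C3, C5, C8, C7 and C4, with its double bond at C5-C8, the methyl group on C8 and the changed group on C4.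

The geometries come from B3LYP-D3(BJ)/def2-SVP for both levels; the kind of energy and the medium stay the same throughout: electronic energy, in the gas phase; both members' barriers are counted from the separated molecules; at 1.0 kcal/mol or less a gap counts as too close to call.

At B3LYP-D3(BJ)/def2-SVP, the nitro member has a barrier of 7.2 kcal/mol and the dimethylcarbamoyl member one of 9.3 kcal/mol: the two lie 2.1 kcal/mol apart, and the nitro member has the lower barrier.

The nitro member's barrier stands at 11.9 kcal/mol and the dimethylcarbamoyl member's at 14.0 kcal/mol at B3LYP-D3(BJ)/def2-TZVP; the nitro member's is the lower by 2.1 kcal/mol.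

Set against B3LYP-D3(BJ)/def2-SVP, B3LYP-D3(BJ)/def2-TZVP moves the nitro member's barrier by +4.7 kcal/mol and the dimethylcarbamoyl member's by +4.7 kcal/mol; the gap, the dimethylcarbamoyl member's barrier less the nitro member's, stays at +2.1 kcal/mol: unchanged to the tenth.

Among 3,505 counted pairs that 3,749 reactions of the class form, by size, the median move is 4.1 kcal/mol for a barrier and 0.3 kcal/mol for a gap, and eight gaps of ten move by 0.7 kcal/mol or less; the order that is called at B3LYP-D3(BJ)/def2-SVP, in 2,051 pairs, stands at B3LYP-D3(BJ)/def2-TZVP in 1,809, is turned round in 2 and is too close to call in 240; this pair is among those counted.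

Turning to a further pair of the class, what the gap is at B3LYP-D3(BJ)/def2-SVP serves as the estimate at B3LYP-D3(BJ)/def2-TZVP, and eight of ten stay within 0.7 kcal/mol of that; the barriers themselves move at least twice as far: 4.1 kcal/mol in the median against 0.3 kcal/mol; how true either level is lies outside these numbers.

Here the gap moves by 0.0 kcal/mol, which is within the allowance of 0.7 kcal/mol; the nitro member has the lower barrier at B3LYP-D3(BJ)/def2-SVP and at B3LYP-D3(BJ)/def2-TZVP alike: the order holds.

How often such an estimate holds was counted on some computed cases of the class; for further cases it may hold less often.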